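`C[B:9](C)[CH2:8]/[CH:3]=[CH:6]/C(F)(F)F`

In the reaction as drawn, two methyl groups sit on the boron atom B9 and a trifluoromethyl group sits on the doubly bonded carbon C6: `C[B:9](C)[CH2:8]/[CH:3]=[CH:6]/C(F)(F)F>>C[B:9](C)[C@H:6](C(F)(F)F)[CH:3]=[CH2:8]`. The step drawn here, read from left to right, is a 1,3-borotropic shift of an allylboron compound.

The reactant is an open-chain organoborane. B9 has three bonds, all to carbon: two to its methyl groups and one to C8. C8 is a methylene carbon joined to B9 and to C3. C3 bears one hydrogen and is double bonded to C6, which bears one hydrogen and the trifluoromethyl group. The double bond C3-C6 is drawn trans, with C8 and the trifluoromethyl group on opposite sides of it. Boron and the trifluoromethyl group thus stand at the two ends of the chain B9, C8, C3, C6, and neither structure carries a formal charge.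

Both sides of the arrow have the same atoms, and a single molecule is drawn on each side. Four bonds change, all among B9, C8, C3 and C6. The bond B9-C6 forms and the bond B9-C8 breaks. C8-C3, a single bond in the reactant, rises to a double bond, and C3-C6 drops to a single bond. No bond to hydrogen stands among the changes, and the methyl groups on B9 and the trifluoromethyl group on C6 keep their places.

What is new in the product is the bond from boron to C6 and a terminal double bond, C3 to the methylene end C8. C6 now bears boron, the trifluoromethyl group, one hydrogen and C3, which makes it a stereocentre, drawn with one defined configuration.

Both barriers count from the reactant at its lowest located minimum, at B3LYP-D3(BJ)/def2-SVP, with geometries and harmonic frequencies of that level, as an ideal gas at 298.15 K and 1 atm; in this class one molecule passes through the saddle point. Added here are the changes in zero-point energy and thermal enthalpy and the entropy term, which is minus the temperature times the change in entropy. In electronic energy 14.4 kcal/mol, in free energy 18.7 kcal/mol: this reaction's correction comes to +4.3 kcal/mol. One molecule keeps its translation and nearly all its rotation: the entropy term alone comes to +4.0 kcal/mol. Four in five of 131 counted reactions of the class show a correction from +1.4 kcal/mol to +4.1 kcal/mol, median +2.8 kcal/mol; here it lies over that range. For a further reaction of the class: its electronic barrier plus 2.8 kcal/mol, margin 1.4 kcal/mol: enough in at least four of five counted reactions. Here: 17.2 kcal/mol by the sum, 18.7 kcal/mol by the calculation: 1.5 kcal/mol apart, outside the margin.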